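Can you take me through `CC(=O)[CH:4]=[N+:9]=[N-:1].COC[CH:5]=[S:3]>>COC[C@@H:5]1[N:1]=[N:9][C@H:4](C(C)=O)[S:3]1`: which bonds change, and how high is the barrier?

Begin with the drawing and look at what sits on the reacting atoms. C4 carries one hydrogen and an acetyl group, and it is bonded to N9, which is bonded in turn to the terminal N1. As drawn, N9 has a formal positive charge and N1 a formal negative charge. C5 carries one hydrogen and a methoxymethyl group, and it is doubly bonded to S3. Partner A is `CC(=O)[CH:4]=[N+:9]=[N-:1]`, which bears N1, C4 and N9, and partner B is `COC[CH:5]=[S:3]`, which bears S3 and C5. The step drawn here, read from left to right, is a 1,3-dipolar cycloaddition of a diazo compound to a thiocarbonyl group.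

Now compare the two sides of the arrow. The product has a ring of five atoms, C5, N1, N9, C4 and S3, so two bonds form, C4-S3 and N1-C5. In the same step S3-C5 drops to a single bond, and C4-N9 drops to a single bond as well. N9-N1 is drawn double on both sides. That leaves some open questions. Does one new bond run ahead of the other? Where between the two ends does the saddle point lie? Which partner hands over electrons, and what does it cost to bend each one?

Go to the saddle point, where the reacting atoms form a ring of five atoms. The optimised structure has lengths of 2.44 Å for C4-S3 and 2.12 Å for N1-C5 at the transition state. For scale, the path ends with a C4-S3 distance of 1.84 Å at the product end of the path and an N1-C5 distance of 1.47 Å.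

How much bond is there at those distances? Bond orders are Wiberg bond orders in the IAO basis and charges are IAO charges, at B3LYP-D3(BJ)/def2-SVP. The calculation has C4-S3 with a bond order of 0.34 at the transition state and N1-C5 with a bond order of 0.39. Among the bonds already there, it has C4-N9 with a bond order of 1.29, S3-C5 with a bond order of 1.50 and N9-N1 with a bond order of 2.25. C4-S3 has covered 36% of the way to its product bond order, and N1-C5 has covered 38% of the way to its product bond order. So to your question on the pair: N1-C5 and C4-S3 are about equally far along at the transition state, and along the path N1-C5 and C4-S3 change together. The calculation assigns a synchronicity of 0.97 at the transition state. Where does that leave the saddle point? The saddle point is early, and the path has a single stage.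

Next, the electrons. Partner A has given up 0.12 e of charge at the transition state, and partner B has taken up 0.12 e of charge at the transition state.

Now we can turn to the energy. The level is ωB97M-V/def2-TZVP//B3LYP-D3(BJ)/def2-SVP in the gas phase and the energies are given in enthalpy, unless something else is named; a barrier is counted from the complex of the two partners. The climb comes out as a barrier above the complex of the two partners, in enthalpy at ωB97M-V/def2-TZVP//B3LYP-D3(BJ)/def2-SVP in the gas phase that comes to 14.0 kcal/mol.

What does it cost to bend each partner into shape? The electronic distortion energy of partner A at B3LYP-D3(BJ)/def2-SVP in the gas phase, 18.4 kcal/mol, is larger than that of partner B, 7.7 kcal/mol. Against that stands an electronic interaction energy of -22.8 kcal/mol between the two distorted partners at the transition state at B3LYP-D3(BJ)/def2-SVP in the gas phase.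

And where does the step end? The ring closes with a -21.4 kcal/mol reaction energy between the minima at the two ends of the path, in enthalpy at ωB97M-V/def2-TZVP//B3LYP-D3(BJ)/def2-SVP in the gas phase.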